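On the left of `CCC[C:9](C(C)(C)C)=[O+:7][BH3-:5]>>CCC[C@@H:9](C(C)(C)C)[O:7][BH2:5]`, the carbonyl carbon C9 bears a tert-butyl group and a propyl chain, and the boron atom B5 bears three hydrogens, H5 among them.

The step drawn here, read from left to right, is a hydride shift from boron to carbon in the Lewis adduct of a borane and a carbonyl compound.

What is the molecule on the left? It is a single species: the ketone with those two groups at C9, its oxygen O7 joined to B5. As drawn it carries two formal charges, plus on O7 and minus on B5, and C9-O7 is a double bond.

What is the molecule on the right? It too is a single species, an alkoxyborane: O7 carries the alkyl group built on C9, and B5 has two hydrogens. Neither O7 nor B5 bears a formal charge on this side.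

Which bonds are new on the right? C9-H5 forms, so C9 holds a hydrogen that it lacks on the left.

Which bonds are gone? B5-H5 breaks, and C9-O7 drops to a single bond.

What becomes of C9 as a centre? It carries four different groups on the right, and the product is drawn as one of its two mirror forms, with the configuration at C9 specified.

A reaction energy here is the product side's energy less the reactant side's, taken between the reactant and the product, each at its lowest located minimum; the level is B3LYP-D3(BJ)/def2-SVP in the gas phase, for geometries and harmonic frequencies too; the class is one in which one molecule becomes another; free energies are for ideal gases at 298.15 K, each species at 1 atm.

In electronic energy the reaction energy is -32.2 kcal/mol, in free energy -30.2 kcal/mol: this step's correction comes to +2.0 kcal/mol.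

The number of molecules stays the same, so translation and nearly all rotation carry over: the entropy term alone comes to +0.2 kcal/mol; the remaining +1.8 kcal/mol of the correction comes from zero-point energy and thermal enthalpy.

For the 14,077 computed steps of whatever class in which one molecule becomes another, the largest with 26 non-hydrogen atoms, the corrections centre on a median of 0.0 kcal/mol, with four in five between -1.7 kcal/mol and +2.8 kcal/mol; where no class is known, nothing is added to the electronic reaction energy; keep a margin of 2.8 kcal/mol.

+2.8 kcal/mol is the median correction of 253 counted steps of this one class; four in five of them lie from +1.7 kcal/mol to +3.7 kcal/mol; the step told here stands inside that range.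

For a further step of the class: add 2.8 kcal/mol to its electronic reaction energy to obtain the one in free energy; margin 1.1 kcal/mol, as far as that range reaches from the median; what the margin covers is the correction's spread, not the error of a reaction energy.

On this step the coarser rule adds nothing: -32.2 kcal/mol against -30.2 kcal/mol computed, 2.0 kcal/mol apart, inside the coarser rule's margin of 2.8 kcal/mol.

By the class's median, -32.2 kcal/mol plus 2.8 kcal/mol, the estimate for this step is -29.4 kcal/mol: a gap of 0.8 kcal/mol to the computed -30.2 kcal/mol, inside the class's margin of 1.1 kcal/mol; the nearer estimate is the class's.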